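For the step `C1(=O)c2ccccc2C(N1c1c(C)[c:4]c(c(c1)F)N(C(c1c(C)cco1)=O)C[CH:1]=[CH2:8])=O>>Cc1c(cc(c2N(C[CH:1][CH2:8][c:4]21)C(=O)c1c(cco1)C)F)N1C(c2c(C1=O)cccc2)=O`, which bonds change, how long are they at the transition state, and how high is the barrier?

On the left, C4 is the radical carbon of the benzene ring and carries no hydrogen. One ring neighbour of C4 bears the amide nitrogen, and the other bears a methyl group. The amide nitrogen also carries an allyl group: its methylene is bonded to C1, and C1 is double-bonded to the terminal carbon C8. C1 carries one hydrogen and C8 carries two. The amide carbonyl is attached to a methylfuran ring, while a fluorine and a phthalimide group sit on ring carbons that are not bonded to C4. On the right, C4 is bonded to C8, and the radical centre is C1.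

What happens here is an attack of an aryl radical on an allyl group that closes a six-membered ring.

C8-C4 is the new bond, and C8-C1 turns into a single bond. How long are these two bonds in each structure? The computation yields C8-C1 of length 1.32 Å in the path's first minimum. Next come C8-C4 measuring 2.34 Å at the saddle and C8-C1 measuring 1.34 Å at the transition state. In the new ring, the optimised structure has C8-C4 at 1.51 Å at the path's product end and C8-C1 measuring 1.49 Å at the product end of the path.

How high does the barrier lie, and where does the step finish in energy?

Behind both energies and geometries stands OrbMol v2, a neural network potential. Throughout, the measure is gas-phase free energy (298 K, 1 atm, Grimme's treatment of low modes), from the path's first minimum. The closure has a 4.1 kcal/mol barrier. Its balance is a reaction energy of -37.6 kcal/mol between the minima at either end. The path was traced from a single initial conformer. The potential mimics ωB97M-V with def2-TZVPD.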